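The reactant `C[CH2:3][C@H:9](C#N)[O:2][C:7](C)=[O:8]` carries an acetate group on C9 through O2, and C9 also bears the cyano group; the neighbouring carbon C3 bears H3 and a methyl group. In `C[C:7](=[O:8])[O:2][C@@H:9](C#N)[CH2:3]C(F)(F)F` a trifluoromethyl group stands on C3 in place of that methyl group, and the groups on C9 are the same. For the methyl member the step is drawn as `C[CH2:3][C@H:9](C#N)[O:2][C:7](C)=[O:8]>>C/[CH:3]=[CH:9]\C#N.C[C:7](=[O:2])[OH:8]`. H3-O8 forms, and H3-C3 and C9-O2 break. C3-C9 rises to a double bond, O2-C7 rises to a double bond, and C7-O8 drops to a single bond. At the transition state the reacting atoms form a ring of six atoms in both members. The products of the methyl member are `C/[CH:3]=[CH:9]\C#N` and `C[C:7](=[O:2])[OH:8]`, and those of the trifluoromethyl member are `N#C/[CH:9]=[CH:3]\C(F)(F)F` and `C[C:7](=[O:2])[OH:8]`. The varied group stands on C3, an atom that gives up its bond to H3, and directly next to C9, an atom that gives up its bond to O2.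

The forecaster reasoned that the cyano group on C9 should resist positive charge there and hold back the breaking of C9-O2. It pictured a transition state leaning toward the proton transfer, with negative charge gathering on C3. The forecaster reasoned that a trifluoromethyl group on C3 should stabilise that charge and acidify H3, and that a methyl group should do the opposite. The forecaster expected the trifluoromethyl member to have the lower barrier, and it guessed a figure for the gap. What follows is electronic energy at ωB97M-V/def2-TZVP on geometries from B3LYP-D3(BJ)/def2-SVP in the gas phase, with each barrier counted from the reactant at its lowest located minimum, wherever nothing else is named. As to the ordering of the two members, the blind forecast that the trifluoromethyl member would have the lower barrier holds: the barrier in electronic energy above the reactant at its lowest located minimum at ωB97M-V/def2-TZVP//B3LYP-D3(BJ)/def2-SVP in the gas phase for the trifluoromethyl member, 51.2 kcal/mol, is lower than that for the methyl member, 53.9 kcal/mol. The blind forecast of 3.0 kcal/mol for the gap by which the trifluoromethyl member would lie below the other, both barriers taken in electronic energy above the reactant at its lowest located minimum at ωB97M-V/def2-TZVP//B3LYP-D3(BJ)/def2-SVP in the gas phase, came out 0.3 kcal/mol too large, which counts as a hit. In the calculation, the barrier in electronic energy above the reactant at its lowest located minimum at ωB97M-V/def2-TZVP//B3LYP-D3(BJ)/def2-SVP in the gas phase of the trifluoromethyl member lies 2.7 kcal/mol below that of the methyl member.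

By bond order is meant the Wiberg bond order in the IAO basis, at B3LYP-D3(BJ)/def2-SVP. The group stands on C3. The next bond to ask about is H3-C3. H3-C3 at the transition state of the methyl member, 1.30 Å, is shorter than that bond at the transition state of the trifluoromethyl member, 1.41 Å. At the receiving end stands O8, and H3-O8 at the transition state of the trifluoromethyl member, 1.20 Å, is shorter than that bond at the transition state of the methyl member, 1.33 Å. At the transition state of the trifluoromethyl member, H3-C3 and H3-O8 are about equally far along. The bond on the neighbouring carbon is C9-O2, and C9-O2 at the transition state of the methyl member, 1.99 Å, is longer than that bond at the transition state of the trifluoromethyl member, 1.86 Å. The transition state is central in both members, and the two members are about the same in the mean share of their change in bond order that the three forming and breaking bonds have made and the synchronicity, all at the transition state. At the end of the step, the reaction energy in electronic energy between the separate, relaxed molecules of the two sides at ωB97M-V/def2-TZVP//B3LYP-D3(BJ)/def2-SVP in the gas phase for the trifluoromethyl member, 18.3 kcal/mol, is higher than that for the methyl member, 11.0 kcal/mol. Does the H3-O8 distance at the transition state go along with the barrier here? In this pair the lower barrier in electronic energy above the reactant at its lowest located minimum at ωB97M-V/def2-TZVP//B3LYP-D3(BJ)/def2-SVP in the gas phase goes with the shorter H3-O8 distance at the transition state.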